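Student: When I look at `N/[N:3]=[C:2](O)\[C:4](N)=[CH:1]\N`, how can I tell what happens along the way to the four-membered ring, and how high the climb is?

Start with what the drawing shows. The reacting atoms make a chain of four: N3, C2, C4, C1. N3 is doubly bonded to C2 and carries an amino group. C2 carries a hydroxy group. C4 carries an amino group and is doubly bonded to C1, which bears one hydrogen and another amino group. In the product `N[N:3]1[C@H:1](N)[C:4](N)=[C:2]1O` the two ends of the chain are joined, so the ring has four atoms. C1-N3 forms. C2-N3 drops to a single bond, C4-C1 drops to a single bond, and C2-C4 rises to a double bond. One bond is made and none is broken, and C1 becomes a stereocentre.

What would one expect from this alone? The forecaster reasoned that the open chain is conjugated over its whole length and that the ring would give up a good deal of that conjugation. It thought the closure would therefore cost energy and that the barrier would stand above that of an ordinary pericyclic step. The forecaster argued that the amino groups at the chain ends could ease the closure somewhat. The forecaster inferred that a closure costing this energy should have a late transition state, with the ring expected to be almost shut there. It pictured bond formation and the rotation of the two ends as a single continuous event, so the path should run in one stage.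

Now walk along the path. Two conventions come in here: what follows is electronic energy at B3LYP-D3(BJ)/def2-SVP in the gas phase wherever nothing else is named, with each barrier counted from the minimum at the reactant end of the path, and by bond order is meant the Wiberg bond order in the IAO basis. The thing to watch is the distance between the two chain ends. In the calculation, 25% into the stretch of the path in which the bonds change, the electronic energy at B3LYP-D3(BJ)/def2-SVP in the gas phase stands at 47.2 kcal/mol above the minimum at the reactant end of the path; C1-N3 is 2.45 Å long (bond order 0.17).

Where is the top? The calculation places it as follows: the transition state lies at 55% of the stretch of the path in which the bonds change. The height there is a 55.2 kcal/mol barrier in electronic energy above the minimum at the reactant end of the path at B3LYP-D3(BJ)/def2-SVP in the gas phase. With the second functional on the same geometries the calculation gives a 53.8 kcal/mol barrier in electronic energy above the minimum at the reactant end of the path at ωB97M-V/def2-TZVP//B3LYP-D3(BJ)/def2-SVP in the gas phase. On the height, the blind forecast of 38.0 kcal/mol for the barrier in electronic energy above the minimum at the reactant end of the path at B3LYP-D3(BJ)/def2-SVP in the gas phase came out 17.2 kcal/mol too low. On the place of the top, the blind forecast that the transition state would be late does not hold: judged by how far the bond changes have come, the transition state is central.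

Beyond the top, keep looking at the same pair of atoms and ask where they stand when the bond changes are almost through. According to the calculation, 99% into the stretch of the path in which the bonds change, the electronic energy at B3LYP-D3(BJ)/def2-SVP in the gas phase stands at 42.0 kcal/mol above the minimum at the reactant end of the path; C1-N3 is 1.65 Å long (bond order 0.81).

That leaves the question of how the path is divided, and here the blind forecast that the path would run in one stage holds: the path has a single stage.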